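What bonds change in the step `C[S:3][O:6][C@H:7](c1c(F)c(F)c(F)c(F)c1F)[C:1]#[CH:5]>>C[S@@:3]([CH:5]=[C:1]=[CH:7]c1c(F)c(F)c(F)c(F)c1F)=[O:6]`, and how high is its barrier? C5-S3 has to form and C7-O6 has to break. These are the only two bonds made or broken outright; the other three changes are changes of bond order.

In the reactant, S3 carries the methyl group and is bonded to O6, and O6 is bonded to C7. C7 bears one hydrogen, the pentafluorophenyl ring and C1. C1 is triply bonded to the terminal carbon C5, which bears one hydrogen. The chain S3, O6, C7, C1, C5 thus runs in a line, and its two ends, S3 and C5, are the atoms that become bonded.

The product is an allene bearing a sulfoxide group: C5, C1 and C7 make up the allene with C1 at its centre, S3 is bonded to C5, and the pentafluorophenyl ring remains on C7. Three bonds change order to reach it. C1-C7 rises to a double bond. O6-S3 rises to a double bond, which gives the sulfoxide. C5-C1 drops from a triple to a double bond. The sulfur ends up bonded to C5 with O6 still on it, whereas O6 has lost its link to carbon. Nothing leaves and nothing enters, so reactant and product are isomers. As drawn, the reactant has a defined configuration at C7 and the product has one at S3.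

At the saddle point the reacting atoms S3, O6, C7, C1 and C5 form a ring of five atoms. The methyl group and the pentafluorophenyl ring are substituents on this ring. The height of the pass belongs to the calculation.

No structure was relaxed in a solvent: each number there rests on single points at the gas-phase geometries and is set against the gas phase; energies are electronic, at B3LYP-D3(BJ)/def2-SVP, the barrier counted from the minimum at the reactant end of the path; 0.5 kcal/mol or less counts as about the same. For this rearrangement, the calculation finds a barrier of 15.7 kcal/mol in the gas phase. C7 keeps its hydrogen and the pentafluorophenyl ring along the whole step. The conductor-like model raises the barrier by 0.1 kcal/mol in acetonitrile and raises it by 0.1 kcal/mol in toluene: both count as about the same as in the gas phase. SMD leaves the barrier unchanged to the tenth of a kcal/mol in acetonitrile and lowers it by 0.2 kcal/mol in toluene: both count as about the same as in the gas phase. For each solvent the two continuum models, the conductor-like one and SMD, give barriers within 0.5 kcal/mol of each other. Charges are IAO charges. The labelled atoms are, as drawn, the sulfur S3, its oxygen O6, the ring-bearing carbon C7 and the two alkyne carbons C1 and C5, and at them C5-S3 forms, C7-O6 breaks, C1-C7 and O6-S3 rise to double bonds, and C5-C1 drops from a triple to a double bond. Signs aside, the labelled atoms bear 0.38 e more charge at the transition state than at the reactant end of the path. Take 100 steps computed alike whose labelled atoms bear over 0.10 e more charge, signs aside, at the transition state: acetonitrile in the conductor-like model lowers the barrier in 64 of them, leaves it about the same in 20 and raises it in 16; this step is among the 20 with about the same barrier; in SMD acetonitrile leaves this step's barrier about the same.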